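Take the reaction as drawn, `Cl[C:4]1=[CH:7]CC[CH:6]=[CH:5]1.O=C(C(F)(F)F)[CH:8]=[CH2:1]>>O=C(C(F)(F)F)[C@H:8]1[C@H:6]2CC[C@H:7]([C:4](Cl)=[CH:5]2)[CH2:1]1`, and start with the bonds it has to make: C7-C1 and C6-C8 form. Nothing is drawn as breaking outright. C1-C8 drops to a single bond, C7-C4 and C5-C6 each drop to a single bond, and C4-C5 rises to a double bond.

Now look at the two molecules. The diene `Cl[C:4]1=[CH:7]CC[CH:6]=[CH:5]1` has its reacting ends at C6 and C7, and its chlorine stands on C4, next to C7. The dienophile `O=C(C(F)(F)F)[CH:8]=[CH2:1]` has C1 as its methylene end, and C8 carries the trifluoroacetyl group.

Is the pairing above the only one open to these four atoms? You can see that it is one of two. The other, drawn as `Cl[C:4]1=[CH:7]CC[CH:6]=[CH:5]1.O=C(C(F)(F)F)[CH:8]=[CH2:1]>>O=C(C(F)(F)F)[C@H:8]1[C@H:7]2CC[C@H:6]([CH:5]=[C:4]2Cl)[CH2:1]1`, joins C7 to C8 and C6 to C1. The pairing that puts C8 on C6 goes by the name para, and the one that puts C8 on C7 goes by the name meta. Either way, C6 and C7 end up linked by three bridges: one through C4 and C5, one through C1 and C8, and the two-carbon bridge already in the ring.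

Each pairing then comes in two shapes with the same bonds. In exo the trifluoroacetyl group points away from the diene's two inner carbons, in endo towards them. That gives you four paths from one pair of molecules, and at each transition state the reacting atoms form a ring of six atoms.

One convention for what comes next: bond orders are Wiberg bond orders in the IAO basis, at B3LYP-D3(BJ)/def2-SVP. Which of the two new bonds has come further on each path? How high is each barrier? And do the pairing and the shape separate the paths?

Start with exo para. The optimised structure has C7-C1 at 2.03 Å and C6-C8 at 2.76 Å at the transition state of the exo para path. There, C7-C1 has covered 48% of the way to its product bond order, and C6-C8 has covered 16% of the way to its product bond order.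

Now exo meta, with the other pairing. In the calculation it has C7-C8 at 2.53 Å and C6-C1 at 2.10 Å at the transition state of the exo meta path. Here, C6-C1 has covered 44% of the way to its product bond order, and C7-C8 has covered 24% of the way to its product bond order.

Endo para makes the same bonds as exo para. Its saddle point shows C7-C1 at 2.04 Å and C6-C8 at 2.72 Å at the transition state of the endo para path. Here, C7-C1 has covered 47% of the way to its product bond order, and C6-C8 has covered 16% of the way to its product bond order.

Then endo meta. The computed structure has C7-C8 at 2.58 Å and C6-C1 at 2.06 Å at the transition state of the endo meta path. Here, C6-C1 has covered 46% of the way to its product bond order, and C7-C8 has covered 21% of the way to its product bond order.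

How high are these four saddle points? Unless something else is named, barriers are counted from the separated molecules and given in electronic energy, in the gas phase, at ωB97M-V/def2-TZVP//B3LYP-D3(BJ)/def2-SVP. The calculation gives a 13.1 kcal/mol barrier in electronic energy above the separated molecules at ωB97M-V/def2-TZVP//B3LYP-D3(BJ)/def2-SVP in the gas phase on the exo para path. Next comes a 15.1 kcal/mol barrier in electronic energy above the separated molecules at ωB97M-V/def2-TZVP//B3LYP-D3(BJ)/def2-SVP in the gas phase on the exo meta path. Beside these stands a 12.1 kcal/mol barrier in electronic energy above the separated molecules at ωB97M-V/def2-TZVP//B3LYP-D3(BJ)/def2-SVP in the gas phase on the endo para path. That leaves a 13.6 kcal/mol barrier in electronic energy above the separated molecules at ωB97M-V/def2-TZVP//B3LYP-D3(BJ)/def2-SVP in the gas phase on the endo meta path.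

Set the two para paths side by side. The barrier in electronic energy above the separated molecules at ωB97M-V/def2-TZVP//B3LYP-D3(BJ)/def2-SVP in the gas phase of the endo para path and that of the exo para path lie 1.0 kcal/mol apart, which counts as about the same. The endo para path and the exo para path lie too close to name a winner.

What about the pairing? Hold the shape at endo and change it: going from the endo meta path to the endo para path lowers the barrier in electronic energy above the separated molecules at ωB97M-V/def2-TZVP//B3LYP-D3(BJ)/def2-SVP in the gas phase by 1.5 kcal/mol, from 13.6 kcal/mol to 12.1 kcal/mol. Hold the shape at exo, and the barrier in electronic energy above the separated molecules at ωB97M-V/def2-TZVP//B3LYP-D3(BJ)/def2-SVP in the gas phase on the exo para path, 13.1 kcal/mol, is lower than that on the exo meta path, 15.1 kcal/mol. Now hold the meta pairing and change the shape: the barrier in electronic energy above the separated molecules at ωB97M-V/def2-TZVP//B3LYP-D3(BJ)/def2-SVP in the gas phase on the endo meta path, 13.6 kcal/mol, is lower than that on the exo meta path, 15.1 kcal/mol. Across all four paths you have a range of 3.0 kcal/mol between the lowest and the highest value of the barrier in electronic energy above the separated molecules at ωB97M-V/def2-TZVP//B3LYP-D3(BJ)/def2-SVP in the gas phase in the series.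

What sets the four transition states apart? Take the new bonds pairing by pairing. Under para, at the transition state of the exo para path, C7-C1 is further along than C6-C8, and at the transition state of the endo para path, C6-C8 is less advanced than C7-C1. Under meta, at the transition state of the exo meta path, C6-C1 is further along than C7-C8, and at the transition state of the endo meta path, C7-C8 is less advanced than C6-C1.

Where on the path do these saddle points stand? The transition state is early in all four paths.

And the far end of each path, the products? In rising order of the reaction energy in electronic energy between the separate, relaxed molecules of the two sides at ωB97M-V/def2-TZVP//B3LYP-D3(BJ)/def2-SVP in the gas phase: the endo para path, -40.0 kcal/mol, and the exo para path, -39.9 kcal/mol, and the endo meta path, -39.5 kcal/mol, and the exo meta path, -39.5 kcal/mol, about the same.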